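`C[C:4](C)=[S+:1][O-:9].C[C:7]#[C:2]c1cccc(F)c1`

Groups first. C4 carries two methyl groups and a double bond to S1; S1 carries O9, with a formal positive charge on S1 and a formal negative charge on O9. On the other molecule, C7 carries one methyl group, C2 carries a phenyl ring with fluorine at a meta position, and a triple bond joins C7 to C2. Drawn out, with labels: `C[C:4](C)=[S+:1][O-:9].C[C:7]#[C:2]c1cccc(F)c1>>C[C:4]1(C)[S:1][O:9][C:2](c2cccc(F)c2)=[C:7]1C`. The step drawn here, read from left to right, is a 1,3-dipolar cycloaddition of a sulfine (a thiocarbonyl oxide) to an alkyne.

Keep the atoms straight. The sulfine `C[C:4](C)=[S+:1][O-:9]` brings the chain C4, S1, O9, with S1 in the middle, and the alkyne `C[C:7]#[C:2]c1cccc(F)c1` brings C7 and C2. Two bonds form: C4-C7, from the carbon with the two methyl groups to the alkyne carbon with the methyl group, and O9-C2, from the oxygen to the alkyne carbon with the aryl ring. Every atom of both molecules ends up in the product, and no hydrogen moves. C4-S1 drops to a single bond and C7-C2 drops to a double bond. At the saddle point the reacting atoms form a ring of five atoms.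

New in the product `C[C:7]1=[C:2](c2cccc(F)c2)[O:9][S:1][C:4]1(C)C` is a five-membered ring of three carbons, one sulfur and one oxygen, and it carries no formal charges. C4 is now a saturated ring carbon with its two methyl groups. C7 bears its methyl group and C2 bears the aryl ring and O9, with the double bond between them.

The geometries come from B3LYP-D3(BJ)/def2-SVP; the barriers, electronic energies in the gas phase, count from the separated molecules. This step's barrier reads 16.4 kcal/mol at B3LYP-D3(BJ)/def2-SVP and 26.3 kcal/mol at ωB97M-V/def2-TZVP, a move by +9.9 kcal/mol. Its class, 511 steps computed alike, has a median of +10.6 kcal/mol for that change, with eight of ten from +9.5 kcal/mol to +11.7 kcal/mol: this step lies inside that span. What to allow for on a next step of this class computed alike: 1.1 kcal/mol around the barrier at B3LYP-D3(BJ)/def2-SVP with the class's median added, as in eight of ten or more of these steps. For this step the sum is 27.0 kcal/mol and the barrier at ωB97M-V/def2-TZVP 26.3 kcal/mol: 0.7 kcal/mol apart, within the allowance.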